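Let us read the drawing before anything else. The reactant is `C[C-:1]=[N+:4]=[CH:3][NH:6][CH3:5]`. C1 carries the formal negative charge and a methyl group, N4 next to it carries the formal positive charge, and C3 bears one hydrogen and the amino nitrogen N6. N6 in turn holds a hydrogen and the methyl carbon C5. In the product, `[H]/[N:6]=[CH:3]/[N:4]=[C:1](C)[CH3:5]`, C5 sits on C1, and N6 keeps only its hydrogen and C3. So C5-C1 forms and C5-N6 breaks. The reacting atoms C1, N4, C3, N6 and C5 form a ring of five atoms at the saddle point.

What would we say from the structures alone? The forecaster reasoned that a substitution at the methyl carbon would want its two partners close to collinear, and that the small ring should force an angle away from that. It thought that the backbone would have to bend sharply at N4 to bring C1 within reach of C5. Alkyl shifts were thought to cost more than hydrogen shifts, and the forecaster expected the energy release and the carbanionic carbon to give some of that back. The forecaster expected both partial bonds to be long. It reasoned that the methyl group would have to detach largely from N6 before binding to C1, so that the cleavage should be the further advanced of the two at the saddle point.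

The RGD1 data set gives the saddle point and the energies: electronic energies at B3LYP-D3/TZVP in the gas phase, each side as the set optimised it. Ours, on the set's geometries, are the bond orders (Wiberg, IAO basis) and the IAO charges, at B3LYP-D3(BJ)/def2-SVP. The set assigned the saddle point to this reaction with a trained classifier, and it reports no path followed from it at a DFT level.

Now the geometry of the methyl group between its two partners. The optimised saddle point has C5-C1 at 2.44 Å and C5-N6 at 2.04 Å at the transition state. For the new bond, the forecast of 2.25 Å for C5-C1 was 0.19 Å too short. The forecast of 1.95 Å for C5-N6 was 0.09 Å too short, which counts as a hit. How far has each bond come in bond order? We read that C5-C1 has made 40% of its change in bond order, and C5-N6 has made 52% of its change in bond order. On these two changing bonds: the blind forecast that C5-N6 would be further along than C5-C1 at the transition state has the numbers leaning in its favour: they put C5-N6 ahead, though not by enough on every measure for a firm call. As to where the saddle point lies between the two sides, the transition state is central.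

Then the energies. The calculation finds a 51.0 kcal/mol barrier above the reactant. Concerning that height, the blind forecast of 50.0 kcal/mol for the barrier was 1.0 kcal/mol too low, which counts as a hit. Comparing the two sides gives a -40.4 kcal/mol reaction energy. The way back has a reverse barrier of 91.4 kcal/mol above the product.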